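Which bonds have to change in `C[C:4](=[S:8])[O:6][c:2]1ccc(-c2cc(F)cc(F)c2)cc1>>C[C:4]([S:8][c:2]1ccc(-c2cc(F)cc(F)c2)cc1)=[O:6]`? C2-S8 forms and C2-O6 breaks, so the aryl carbon C2 trades oxygen for sulfur as its partner. Now look at the other end of the drawing: O6-C4 rises to a double bond and C4-S8 drops to a single bond. C4 carries its methyl group on both sides, and the ring at C2 keeps its difluorophenyl substituent. The step drawn here, read from left to right, is a 1,3 shift of an aryl group from oxygen to sulfur in O-aryl thiono compounds.

Where do the structures behind the energies come from? The saddle point and the minima on both sides were optimised at B3LYP-D3(BJ)/def2-SVP, and each other level you meet in this case is a single point on those geometries. That leaves you with three open questions. How high is the barrier of this shift? Where does the product lie against the reactant? And how much do those two numbers differ from level to level?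

Energies are given in electronic energy at B3LYP-D3(BJ)/def2-SVP in the gas phase and a barrier is counted from the reactant at its lowest located minimum, unless something else is named. The calculation gives the step a 41.2 kcal/mol barrier in electronic energy above the reactant at its lowest located minimum at B3LYP-D3(BJ)/def2-SVP in the gas phase. Between its two ends you find a reaction energy that comes to -11.1 kcal/mol in electronic energy between the reactant and the product, each at its lowest located minimum at B3LYP-D3(BJ)/def2-SVP in the gas phase.

What about the dispersion term? Take B3LYP/def2-SVP, the same level with that term left off. The single points there give a 41.6 kcal/mol barrier in electronic energy above the reactant at its lowest located minimum at B3LYP/def2-SVP//B3LYP-D3(BJ)/def2-SVP in the gas phase. For the whole step they give a reaction energy that comes to -10.7 kcal/mol in electronic energy between the reactant and the product, each at its lowest located minimum at B3LYP/def2-SVP//B3LYP-D3(BJ)/def2-SVP in the gas phase. At B3LYP-D3(BJ)/def2-SVP, in electronic energy, the D3(BJ) dispersion term moves the barrier, counted from the reactant at its lowest located minimum, by 0.4 kcal/mol: the two values count as about the same.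

Three further levels remain, each with its own functional and all with one shared basis set. The first is M06-2X/def2-TZVP. What height does it give? The single points come to a 45.9 kcal/mol barrier in electronic energy above the reactant at its lowest located minimum at M06-2X/def2-TZVP//B3LYP-D3(BJ)/def2-SVP in the gas phase. Over the whole step you read a reaction energy that comes to -11.0 kcal/mol in electronic energy between the reactant and the product, each at its lowest located minimum at M06-2X/def2-TZVP//B3LYP-D3(BJ)/def2-SVP in the gas phase. In electronic energy in the gas phase, the change from B3LYP-D3(BJ)/def2-SVP to M06-2X/def2-TZVP//B3LYP-D3(BJ)/def2-SVP raises the barrier, counted from the reactant at its lowest located minimum, by 4.7 kcal/mol.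

Next comes PBE0-D3(BJ)/def2-TZVP. Here the calculation assigns the step a 40.0 kcal/mol barrier in electronic energy above the reactant at its lowest located minimum at PBE0-D3(BJ)/def2-TZVP//B3LYP-D3(BJ)/def2-SVP in the gas phase. Its two ends are separated by a reaction energy that comes to -13.5 kcal/mol in electronic energy between the reactant and the product, each at its lowest located minimum at PBE0-D3(BJ)/def2-TZVP//B3LYP-D3(BJ)/def2-SVP in the gas phase. In electronic energy in the gas phase, the change from B3LYP-D3(BJ)/def2-SVP to PBE0-D3(BJ)/def2-TZVP//B3LYP-D3(BJ)/def2-SVP lowers the barrier, counted from the reactant at its lowest located minimum, by 1.2 kcal/mol.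

And the last one, ωB97X-D/def2-TZVP? The single points yield a 43.5 kcal/mol barrier in electronic energy above the reactant at its lowest located minimum at ωB97X-D/def2-TZVP//B3LYP-D3(BJ)/def2-SVP in the gas phase. For the whole step you now have a reaction energy that comes to -12.7 kcal/mol in electronic energy between the reactant and the product, each at its lowest located minimum at ωB97X-D/def2-TZVP//B3LYP-D3(BJ)/def2-SVP in the gas phase. In electronic energy in the gas phase, the change from B3LYP-D3(BJ)/def2-SVP to ωB97X-D/def2-TZVP//B3LYP-D3(BJ)/def2-SVP raises the barrier, counted from the reactant at its lowest located minimum, by 2.3 kcal/mol.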